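Which bonds have to be made and broken in `C=[C:5]=[O:7].CC(C)[C:8](C)=[C:9]=O>>C=[C:5]1[O:7][C:9](=O)[C@@:8]1(C)C(C)C`, and how high is the barrier on the way there?

Start with the labels, and take it slowly. C8-C5 forms and C9-O7 forms: those are the two new bonds. C8-C9 drops to a single bond, and C5-O7 drops to a single bond. Nothing breaks outright, then: every pair of atoms joined in the reactants is still joined in the product.

Now take the atoms one at a time. One ketene has a methylene end on C5, and C5 carries a double bond to that methylene and a second double bond to O7. In the product the methylene is still double-bonded to C5, so that end stays as drawn. O7 begins as a carbonyl oxygen with one neighbour, C5, and ends with two neighbours, C5 and C9.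

The other ketene has C8 bearing a methyl group and an isopropyl group. C8 is double-bonded to C9, and C9 is double-bonded to an unlabelled oxygen. That oxygen keeps its double bond, so C9 becomes the carbonyl carbon of an ester group, with O7 as the ester's single-bonded oxygen. C8 ends with four different substituents: the methyl group, the isopropyl group, C5 and C9. C8 is a stereocentre in the product, and the drawn structure shows one configuration of it.

The product's ring runs from C5 to O7, on to C9, on to C8 and back to C5. That is a four-membered ring of three carbons and one oxygen, with the methylene standing outside it. Neither ketene carries a formal charge, and the product carries none.

Now for the energy of the step. Energies are electronic, at B3LYP-D3(BJ)/def2-SVP; the barrier is counted from the complex of the two partners; each number in a solvent rests on single points at the gas-phase geometries and is set against the gas phase; 0.5 kcal/mol or less counts as about the same. The calculation finds a barrier of 22.4 kcal/mol in the gas phase for this step. In the conductor-like model acetonitrile lowers the barrier by 5.5 kcal/mol and toluene lowers it by 2.9 kcal/mol. In SMD acetonitrile lowers the barrier by 5.6 kcal/mol and toluene lowers it by 2.5 kcal/mol. For each solvent the two continuum models, the conductor-like one and SMD, give barriers within 0.5 kcal/mol of each other. By charge is meant the IAO charge. The labelled atoms are C5 and O7 of the ketene with the methylene end and C8 and C9 of the other; at them C8-C5 and C9-O7 form, while C8-C9 and C5-O7 each drop to a single bond. Signs aside, the labelled atoms bear 0.13 e more charge at the transition state than at the reactant end of the path. In every 100 steps computed alike whose labelled atoms bear over 0.10 e more charge, signs aside, at the transition state, acetonitrile in the conductor-like model lowers the barrier in 64, raises it in 16 and leaves it about the same in 20: this step belongs to the 64 with the lower barrier; in SMD acetonitrile lowers this step's barrier.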